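`c1cc([C:8]#[CH:6])co1.C[S:7][OH:3]`

C8 of the alkyne bears a furan ring, and the terminal carbon C6 bears a hydrogen. In the other reactant, S7 carries a methyl group and O3, and O3 carries H3. The reaction as drawn is `c1cc([C:8]#[CH:6])co1.C[S:7][OH:3]>>C[S@@:7]([C:8](c1ccoc1)=[CH2:6])=[O:3]`. The step drawn here, read from left to right, is a syn addition of a sulfenic acid to an alkyne over five centres, giving the vinyl sulfoxide. Two bonds form, C6-H3 and C8-S7, and O3-H3 breaks; C6-C8, a triple bond on the left, is drawn double on the right, and S7-O3 goes from single to double.

What does the barrier of this one saddle point come to in each kind of energy? How far does the figure move with the level of theory, and how far with a continuum solvent? Unless something else is named, an energy here is an electronic energy at ωB97M-V/def2-TZVP on geometries from B3LYP-D3(BJ)/def2-SVP in the gas phase and a barrier is counted from the separated molecules. The calculation gives a barrier of 12.7 kcal/mol in electronic energy above the separated molecules at ωB97M-V/def2-TZVP//B3LYP-D3(BJ)/def2-SVP in the gas phase.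

Next in the series stands a barrier of 10.9 kcal/mol in electronic energy with zero-point energy above the separated molecules at ωB97M-V/def2-TZVP//B3LYP-D3(BJ)/def2-SVP in the gas phase. Then comes a barrier of 10.4 kcal/mol in enthalpy above the separated molecules at ωB97M-V/def2-TZVP//B3LYP-D3(BJ)/def2-SVP in the gas phase. The free energy opens with a barrier of 22.7 kcal/mol in free energy (harmonic, 1 atm) above the separated molecules at ωB97M-V/def2-TZVP//B3LYP-D3(BJ)/def2-SVP in the gas phase. The low modes are the next matter. In the treatment after Grimme, each vibration's entropy lies between that of a harmonic oscillator and that of a free rotor, the softer the vibration, the closer to the rotor, while zero-point energy and enthalpy stay harmonic. That treatment brings a barrier of 23.6 kcal/mol in free energy (low modes after Grimme, 1 atm) above the separated molecules at ωB97M-V/def2-TZVP//B3LYP-D3(BJ)/def2-SVP in the gas phase. The change of standard state leads to a barrier of 20.8 kcal/mol in free energy (harmonic, 1 M) above the separated molecules at ωB97M-V/def2-TZVP//B3LYP-D3(BJ)/def2-SVP in the gas phase. With both changes in place, the calculation arrives at a barrier of 21.7 kcal/mol in free energy (low modes after Grimme, 1 M) above the separated molecules at ωB97M-V/def2-TZVP//B3LYP-D3(BJ)/def2-SVP in the gas phase.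

The geometries can stay while the method of the single-point energy changes. Keeping the structures of the saddle point and of the minima on both sides as B3LYP-D3(BJ)/def2-SVP gave them, the barrier in electronic energy above the separated molecules in the gas phase is 6.5 kcal/mol at B3LYP-D3(BJ)/def2-SVP, 13.3 kcal/mol at B3LYP/6-31G(d), 12.7 kcal/mol at M06-2X/6-31G(d), 11.9 kcal/mol at ωB97X-D/def2-SVP and 12.7 kcal/mol at ωB97M-V/def2-TZVP. Against the geometry's own level, from B3LYP-D3(BJ)/def2-SVP to B3LYP/6-31G(d)//B3LYP-D3(BJ)/def2-SVP the barrier, counted from the separated molecules, rises by 6.8 kcal/mol; both barriers are in electronic energy in the gas phase. Likewise, from B3LYP-D3(BJ)/def2-SVP to M06-2X/6-31G(d)//B3LYP-D3(BJ)/def2-SVP the barrier, counted from the separated molecules, rises by 6.2 kcal/mol; both barriers are in electronic energy in the gas phase. In the same comparison, from B3LYP-D3(BJ)/def2-SVP to ωB97X-D/def2-SVP//B3LYP-D3(BJ)/def2-SVP the barrier, counted from the separated molecules, rises by 5.4 kcal/mol; both barriers are in electronic energy in the gas phase.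

Continuum solvent comes last. For acetonitrile, at B3LYP-D3(BJ)/def2-SVP, in electronic energy, a conductor-like polarizable continuum model of acetonitrile in place of the gas phase raises the barrier, counted from the separated molecules, by 3.1 kcal/mol. With the second model of that solvent, at B3LYP-D3(BJ)/def2-SVP, in electronic energy, the SMD (solvation model based on density) continuum model of acetonitrile in place of the gas phase raises the barrier, counted from the separated molecules, by 3.1 kcal/mol. For toluene, at B3LYP-D3(BJ)/def2-SVP, in electronic energy, a conductor-like polarizable continuum model of toluene in place of the gas phase raises the barrier, counted from the separated molecules, by 1.8 kcal/mol. With its second model, at B3LYP-D3(BJ)/def2-SVP, in electronic energy, the SMD (solvation model based on density) continuum model of toluene in place of the gas phase raises the barrier, counted from the separated molecules, by 1.8 kcal/mol.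

The step ends in a reaction energy that comes to -17.3 kcal/mol in electronic energy between the minima at the two ends of the path at B3LYP-D3(BJ)/def2-SVP in the gas phase. The path closes on a reaction energy that comes to -24.6 kcal/mol in electronic energy between the minima at the two ends of the path at ωB97M-V/def2-TZVP//B3LYP-D3(BJ)/def2-SVP in the gas phase.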